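Look at what sits on the reacting atoms in `Cl/[CH:7]=[CH:4]\[CH:9]=[CH2:8].N#C[C:2]1=[CH:5]CCC1=O>>N#C[C@@:2]12C(=O)CC[C@@H:5]1[CH2:8][CH:9]=[CH:4][C@H:7]2Cl`. C7 carries the chlorine, and C8 at the other end of the chain is a bare methylene end. In the ring of five atoms, C2 carries the cyano group and is bonded to the ketone carbon, while C5 carries a hydrogen. Which bonds change? C8-C5 forms and C7-C2 forms, so the two molecules join. C9-C4 rises to a double bond, C8-C9 drops to a single bond, C4-C7 drops to a single bond, and C5-C2 drops to a single bond.

The step drawn here, read from left to right, is a Diels-Alder reaction. The ring that holds the reacting double bond sits under the diene's two inner atoms, and the group on that ring's reacting carbon points away from them.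

What would you expect from these structures alone? The forecaster reasoned that the cyano group and the ketone should draw electron density from C2 and C5 and speed the addition. The forecaster thought that the chlorine on C7 should make the reactive shape of the diene harder to reach, and that joining C7 to the cyano-bearing C2 should push the barrier up. The forecaster reasoned that turning two pi bonds into two sigma bonds should be strongly exothermic, and that leaving out thermal corrections should accentuate this.

So how high is the barrier? First fix the terms: unless something else is named, an energy here is an electronic energy at ωB97M-V/def2-TZVP on geometries from B3LYP-D3(BJ)/def2-SVP in the gas phase, and a barrier is counted from the separated molecules. For this saddle point the calculation gives a 25.5 kcal/mol barrier in electronic energy above the separated molecules at ωB97M-V/def2-TZVP//B3LYP-D3(BJ)/def2-SVP in the gas phase. On the height of that climb, the blind forecast of 18.0 kcal/mol for the barrier in electronic energy above the separated molecules at ωB97M-V/def2-TZVP//B3LYP-D3(BJ)/def2-SVP in the gas phase was 7.5 kcal/mol too low.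

Now walk through the kinds of energy. With zero-point energy included, you get a 27.2 kcal/mol barrier in electronic energy with zero-point energy above the separated molecules at ωB97M-V/def2-TZVP//B3LYP-D3(BJ)/def2-SVP in the gas phase. Going from electronic energy to electronic energy with zero-point energy at B3LYP-D3(BJ)/def2-SVP in the gas phase raises the barrier, counted from the separated molecules, by 1.7 kcal/mol.

What is the enthalpy of activation? It is the heat content of the saddle point minus that of the separated molecules, with the energy of molecular motion counted on both sides.

The calculation places a 26.5 kcal/mol barrier in enthalpy above the separated molecules at ωB97M-V/def2-TZVP//B3LYP-D3(BJ)/def2-SVP in the gas phase. Going from electronic energy to enthalpy at B3LYP-D3(BJ)/def2-SVP in the gas phase moves the barrier, counted from the separated molecules, by 1.0 kcal/mol, which counts as about the same.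

And free energy? Here you meet a 41.1 kcal/mol barrier in free energy (harmonic, 1 atm) above the separated molecules at ωB97M-V/def2-TZVP//B3LYP-D3(BJ)/def2-SVP in the gas phase. Going from electronic energy to free energy (harmonic, 1 atm) at B3LYP-D3(BJ)/def2-SVP in the gas phase raises the barrier, counted from the separated molecules, by 15.6 kcal/mol. Treat the low modes after Grimme and you have a 41.5 kcal/mol barrier in free energy (low modes after Grimme, 1 atm) above the separated molecules at ωB97M-V/def2-TZVP//B3LYP-D3(BJ)/def2-SVP in the gas phase. Change the standard state on the harmonic number and you read a 39.2 kcal/mol barrier in free energy (harmonic, 1 M) above the separated molecules at ωB97M-V/def2-TZVP//B3LYP-D3(BJ)/def2-SVP in the gas phase. Make both changes and you arrive at a 39.6 kcal/mol barrier in free energy (low modes after Grimme, 1 M) above the separated molecules at ωB97M-V/def2-TZVP//B3LYP-D3(BJ)/def2-SVP in the gas phase.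

Where does the step lead? The calculation finds a reaction energy of -38.2 kcal/mol in electronic energy between the separate, relaxed molecules of the two sides at ωB97M-V/def2-TZVP//B3LYP-D3(BJ)/def2-SVP in the gas phase. The path itself has a reaction energy of -34.0 kcal/mol in electronic energy between the minima at the two ends of the path at ωB97M-V/def2-TZVP//B3LYP-D3(BJ)/def2-SVP in the gas phase. The geometry level has a reaction energy of -28.2 kcal/mol in electronic energy between the minima at the two ends of the path at B3LYP-D3(BJ)/def2-SVP in the gas phase. The blind forecast of -36.0 kcal/mol for the reaction energy in electronic energy between the separate, relaxed molecules of the two sides at ωB97M-V/def2-TZVP//B3LYP-D3(BJ)/def2-SVP in the gas phase was 2.2 kcal/mol too high.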